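Right, the drawing comes first: `c1ccc([C:3]#[N+:2][S-:9])cc1.CS[C:8]#[C:7]C>>CS[c:8]1[c:3](-c2ccccc2)[n:2][s:9][c:7]1C`. A phenyl ring sits on C3. C3 is triple-bonded to N2, and N2 carries S9. N2 has the formal plus charge, S9 the formal minus charge. In the other molecule, C8 and C7 are the two ends of the triple bond. C8 carries the methylthio group, and C7 carries a methyl group.

As drawn, from left to right, this step is a 1,3-dipolar cycloaddition of a nitrile sulfide to an alkyne.

Two bonds form: C3-C8 and S9-C7. The product `CS[c:8]1[c:3](-c2ccccc2)[n:2][s:9][c:7]1C` has a five-membered ring. The phenyl ring stays on C3, the methylthio group on C8 and the methyl group on C7. C3-N2 and C8-C7 are drawn triple on the left, and both stand in the ring on the right.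

I fix the structures now. The saddle point and the minima on both sides were optimised at B3LYP-D3(BJ)/def2-SVP. Every other level here is a single point on those structures. What barrier does the geometry's own level give? What do the other levels give for this same saddle point? How far does each of them lie from the geometry's own number? I take these three questions in that order.

Energies are given in electronic energy at B3LYP-D3(BJ)/def2-SVP in the gas phase and a barrier is counted from the separated molecules, unless something else is named. For this saddle point the calculation finds a barrier that comes to 8.0 kcal/mol in electronic energy above the separated molecules at B3LYP-D3(BJ)/def2-SVP in the gas phase. I take the next level. The same saddle point carries a barrier that comes to 9.8 kcal/mol in electronic energy above the separated molecules at PBE0-D3(BJ)/def2-TZVP//B3LYP-D3(BJ)/def2-SVP in the gas phase. One level remains. Its single point yields a barrier that comes to 12.4 kcal/mol in electronic energy above the separated molecules at ωB97X-D/def2-SVP//B3LYP-D3(BJ)/def2-SVP in the gas phase.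

Now the two ends of the step. I write the step down with a reaction energy of -77.7 kcal/mol in electronic energy between the separate, relaxed molecules of the two sides at B3LYP-D3(BJ)/def2-SVP in the gas phase. The next level assigns a reaction energy of -85.7 kcal/mol in electronic energy between the separate, relaxed molecules of the two sides at PBE0-D3(BJ)/def2-TZVP//B3LYP-D3(BJ)/def2-SVP in the gas phase. The remaining level assigns a reaction energy of -83.7 kcal/mol in electronic energy between the separate, relaxed molecules of the two sides at ωB97X-D/def2-SVP//B3LYP-D3(BJ)/def2-SVP in the gas phase.

Now my third question, back at the barrier, one level at a time. Going from B3LYP-D3(BJ)/def2-SVP to PBE0-D3(BJ)/def2-TZVP//B3LYP-D3(BJ)/def2-SVP, in electronic energy in the gas phase, raises the barrier, counted from the separated molecules, by 1.8 kcal/mol. I treat the remaining level the same way. Going from B3LYP-D3(BJ)/def2-SVP to ωB97X-D/def2-SVP//B3LYP-D3(BJ)/def2-SVP, in electronic energy in the gas phase, raises the barrier, counted from the separated molecules, by 4.4 kcal/mol.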